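`C[C:4](C)=[N+:7](C1OCCO1)[BH3-:1]>>C[CH:4](C)[N:7](C1OCCO1)[BH2:1]`

`C[C:4](C)=[N+:7](C1CC1)[BH3-:1]>>C[CH:4](C)[N:7](C1CC1)[BH2:1]`

The two reactions drawn here belong to one class: read from left to right, each is a hydride shift from boron to carbon in the Lewis adduct of a borane and an imine.

The single change between the two structures is the group on N7, which gives each reaction its name: the 1,3-dioxolan-2-yl member carries a 1,3-dioxolan-2-yl group there, and the cyclopropyl member carries a cyclopropyl group. The 1,3-dioxolan-2-yl group is a five-membered ring of three carbons and two oxygens, joined through the carbon that lies between the oxygens. The cyclopropyl group is a three-membered ring of carbon, joined through one ring carbon. In each reactant, N7 bears a formal positive charge and is double-bonded to C4, which carries two methyl groups. N7 is also single-bonded to B1, which bears a formal negative charge and three hydrogens, one of them H1. In both reactions the B1-H1 bond breaks and the H1-C4 bond forms, while the C4-N7 bond drops to a single bond. The varied group stands directly on N7, an atom that loses its double bond to C4, and N7 separates this group from both C4 and B1. Each product is neutral: C4 carries the former H1 and the two methyl groups, B1 retains two hydrogens, and N7 holds C4, B1 and the varied group by single bonds.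

Both kinds of energy rest on the geometries computed at B3LYP-D3(BJ)/def2-SVP, and the harmonic frequencies are computed there too; every barrier below is computed at B3LYP-D3(BJ)/def2-SVP in the gas phase; both members' barriers are counted from the reactant at its lowest located minimum; no lower barrier is named where the two lie within 1.0 kcal/mol; to get the zero-point-corrected energy, the harmonic vibrations' zero-point energy is added to the electronic energy.

For the 1,3-dioxolan-2-yl member the barrier in electronic energy is 22.5 kcal/mol, for the cyclopropyl member it is 25.4 kcal/mol, a gap of 2.9 kcal/mol with the 1,3-dioxolan-2-yl member as the lower.

The barriers in the zero-point-corrected energy are 21.2 kcal/mol for the 1,3-dioxolan-2-yl member and 24.3 kcal/mol for the cyclopropyl member: the two lie 3.1 kcal/mol apart, and the 1,3-dioxolan-2-yl member has the lower barrier.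

From electronic energy to the zero-point-corrected energy the 1,3-dioxolan-2-yl member's barrier moves by -1.3 kcal/mol and the cyclopropyl member's by -1.1 kcal/mol: the gap (the cyclopropyl member's barrier less the 1,3-dioxolan-2-yl member's) goes from +2.9 kcal/mol to +3.1 kcal/mol and so moves by 0.2 kcal/mol.

Taking the counted pairs of the class together, 130 pairs of 95 reactions, a gap moves by 0.2 kcal/mol in the median where a barrier moves by 1.4 kcal/mol (sizes alone), and by 0.4 kcal/mol or less in eight pairs of ten; the order that is called in electronic energy, in 83 pairs, stands in the zero-point-corrected energy in 80, is turned round in none and is too close to call in 3; this pair is among those counted.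

For a further pair of this class, what the gap is in electronic energy serves as the estimate in the zero-point-corrected energy, and eight of ten stay within 0.4 kcal/mol of that; a single barrier is another matter: its median move, 1.4 kcal/mol, is at least twice the gap's, 0.2 kcal/mol; what is counted is what the change of the kind of energy does to a pair's gap, not the error of the harmonic treatment.

This pair's own move of the gap, 0.2 kcal/mol, lies within the 0.4 kcal/mol that covers eight cases of ten; and the order stands: the lower barrier is the 1,3-dioxolan-2-yl member's in electronic energy and in the zero-point-corrected energy.

How often such an estimate holds was counted on some computed cases of the class; for further cases it may hold less often.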